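What sits on the reacting atoms of `Br[C:9]([CH:3]=[CH2:2])=[CH2:4].Brc1ccc(C[CH:8]=[O:5])cc1>>Brc1ccc(C[C@@H:8]2[CH2:2][CH:3]=[C:9](Br)[CH2:4][O:5]2)cc1`? C9 carries the bromine and is bonded to both C3 and C4, while C2 and C4 are the two methylene ends of the diene. C8 is the aldehyde carbon, double-bonded to O5, and it carries a methylene that leads to a bromine-bearing benzene ring.

Which bonds change? Two bonds form, C2-C8 and C4-O5, and these close a ring of six atoms in the product. C3-C9 rises to a double bond, and C2-C3, C9-C4 and C8-O5 each drop to a single bond.

The step drawn here, read from left to right, is a hetero-Diels-Alder reaction of a diene with a heterodienophile.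

What barrier should this pair have? The forecaster reasoned that neither partner was strongly activated. It judged the ordinary alkyl aldehyde to be a weak dienophile. It thought the methylene would insulate the bromine-bearing ring from the carbonyl. The forecaster expected a polar transition state with no catalyst or solvent to stabilise it. Such a barrier should stand above that of an all-carbon counterpart.

What should the step release? The forecaster reasoned that two pi bonds would be traded for two single bonds. It expected the new carbon-oxygen single bond to repay the strong carbonyl pi bond only in part. The forecaster expected a moderately downhill step.

How high is the saddle point? The level is ωB97M-V/def2-TZVP//B3LYP-D3(BJ)/def2-SVP in the gas phase, the energies are given in electronic energy and a barrier is counted from the separated molecules, unless something else is named. The transition state computed for this step is the exo one. The calculation finds a 25.4 kcal/mol barrier in electronic energy above the separated molecules at ωB97M-V/def2-TZVP//B3LYP-D3(BJ)/def2-SVP in the gas phase. The blind forecast of 28.0 kcal/mol for the barrier in electronic energy above the separated molecules at ωB97M-V/def2-TZVP//B3LYP-D3(BJ)/def2-SVP in the gas phase came out 2.6 kcal/mol too high.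

Does that number depend on the kind of energy? The first correction gives a 27.7 kcal/mol barrier in electronic energy with zero-point energy above the separated molecules at ωB97M-V/def2-TZVP//B3LYP-D3(BJ)/def2-SVP in the gas phase. The enthalpy of activation is the heat that must go in at constant pressure to bring the separated molecules to the saddle point. Its value appears as a 26.7 kcal/mol barrier in enthalpy above the separated molecules at ωB97M-V/def2-TZVP//B3LYP-D3(BJ)/def2-SVP in the gas phase. The next kind of energy brings a 41.5 kcal/mol barrier in free energy (harmonic, 1 atm) above the separated molecules at ωB97M-V/def2-TZVP//B3LYP-D3(BJ)/def2-SVP in the gas phase. A different treatment of the low modes gives a 42.5 kcal/mol barrier in free energy (low modes after Grimme, 1 atm) above the separated molecules at ωB97M-V/def2-TZVP//B3LYP-D3(BJ)/def2-SVP in the gas phase. A change of standard state turns these two into a 39.6 kcal/mol barrier in free energy (harmonic, 1 M) above the separated molecules at ωB97M-V/def2-TZVP//B3LYP-D3(BJ)/def2-SVP in the gas phase and a 40.6 kcal/mol barrier in free energy (low modes after Grimme, 1 M) above the separated molecules at ωB97M-V/def2-TZVP//B3LYP-D3(BJ)/def2-SVP in the gas phase.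

Where does the step lead? The path ends with a reaction energy that comes to -27.3 kcal/mol in electronic energy between the minima at the two ends of the path at ωB97M-V/def2-TZVP//B3LYP-D3(BJ)/def2-SVP in the gas phase. The step also has a reaction energy that comes to -26.1 kcal/mol in electronic energy between the minima at the two ends of the path at B3LYP-D3(BJ)/def2-SVP in the gas phase. The two sides show a reaction energy that comes to -29.9 kcal/mol in electronic energy between the separate, relaxed molecules of the two sides at ωB97M-V/def2-TZVP//B3LYP-D3(BJ)/def2-SVP in the gas phase. The blind forecast of -21.0 kcal/mol for the reaction energy in electronic energy between the separate, relaxed molecules of the two sides at ωB97M-V/def2-TZVP//B3LYP-D3(BJ)/def2-SVP in the gas phase came out 8.9 kcal/mol too high.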